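The forecaster's first thought on seeing the two structures was that a five-membered ring would close in a single event. Let us put the drawings on the board before we follow that thought. We have `C[Si](C)(C)[CH:8]=[N+:9]=[N-:4].C[C:7]1=[CH:2]C(=O)OC1=O>>C[Si](C)(C)[C@@H:8]1[N:9]=[N:4][C@@:7]2(C)C(=O)OC(=O)[C@@H:2]12`, and partner A is `C[Si](C)(C)[CH:8]=[N+:9]=[N-:4]`, which bears N4, C8 and N9, and partner B is `C[C:7]1=[CH:2]C(=O)OC1=O`, which bears C2 and C7. Reading the drawn structures, C8 carries the trimethylsilyl group and one hydrogen, and N4 is the terminal nitrogen of the diazo unit. On the other molecule C7 carries a methyl group, while C2 carries only a hydrogen, and each of the two sits next to a carbonyl group of the anhydride ring. C8-C2 forms and N4-C7 forms, and the product `C[C@@:7]12[N:4]=[N:9][C@@H:8]([Si](C)(C)C)[C@@H:2]1C(=O)OC2=O` holds the new ring joined to the anhydride ring along C2-C7.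

Now the reasoning from the structures alone. The forecaster reasoned that C8 is the nucleophilic end of the diazo unit, and it thought that the silyl group sharpens this. It reasoned that C2 should be the more electrophilic alkene carbon, since it has an adjacent carbonyl system and no methyl group. The carbon-carbon contact was therefore expected to be fairly short at the saddle point. The forecaster thought that the methyl group on C7 feeds electron density to that carbon and stands in the way of the incoming nitrogen, so the nitrogen-carbon contact should stay clearly longer. On the height of the climb, the forecaster argued that two carbonyl groups make the alkene a good acceptor, and it reasoned that the silyl group pushes up the levels of the diazo compound. The gap between donor and acceptor levels should then be small. Against that, the forecaster judged that the methyl group would cost something and that the trimethylsilyl group would have to keep out of the way. Weighing the two sides, it guessed a barrier on the low side. The forecaster reasoned that such a barrier, a strong release of energy and two long contacts should place the saddle point near the reactant side.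

We turn to the calculation, and we begin with geometry. The reacting atoms form a ring of five atoms at the saddle point. The optimised structure has C8-C2 measuring 2.13 Å at the transition state. The forecast of 2.20 Å for C8-C2 came out 0.07 Å too long, which counts as a hit. On the other side of the ring we find N4-C7 measuring 2.25 Å. For this contact, the forecast of 2.70 Å for N4-C7 came out 0.45 Å too long. For reference, the finished ring shows C8-C2 measuring 1.55 Å at the product end of the path and N4-C7 measuring 1.52 Å.

Before we look at how the electrons have moved we fix our terms: by bond order is meant the Wiberg bond order in the IAO basis, by charge the IAO charge, at B3LYP-D3(BJ)/def2-SVP. Across the two molecules, partner A has given up 0.23 e of charge at the transition state. On the frontier levels, the gap from the HOMO of partner A to the LUMO of partner B at B3LYP-D3(BJ)/def2-SVP, 2.9 eV, is smaller than the gap from the HOMO of partner B to the LUMO of partner A at B3LYP-D3(BJ)/def2-SVP, 7.1 eV.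

Next, what does it cost to bring the two molecules into this shape? A word on bookkeeping: barriers are counted from the complex of the two partners; unless something else is named they are given in electronic energy, in the gas phase, at ωB97M-V/def2-TZVP//B3LYP-D3(BJ)/def2-SVP. In the split of the energy, the 21.9 kcal/mol of electronic energy to distort partner A, the 10.8 kcal/mol of electronic energy to distort partner B and the electronic interaction energy of -26.8 kcal/mol between them add up to the barrier of 5.9 kcal/mol in electronic energy above the separated molecules at B3LYP-D3(BJ)/def2-SVP in the gas phase. The whole step comes with a -22.3 kcal/mol reaction energy in electronic energy between the minima at the two ends of the path at ωB97M-V/def2-TZVP//B3LYP-D3(BJ)/def2-SVP in the gas phase. From the complex, the climb to the saddle point is a barrier in electronic energy above the complex of the two partners at ωB97M-V/def2-TZVP//B3LYP-D3(BJ)/def2-SVP in the gas phase that comes to 17.0 kcal/mol. Set against that number, the blind forecast of 13.0 kcal/mol for the barrier in electronic energy above the complex of the two partners at ωB97M-V/def2-TZVP//B3LYP-D3(BJ)/def2-SVP in the gas phase came out 4.0 kcal/mol too low.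

What remains is the place of the saddle point on the path. For one of the new bonds, C8-C2 has made 44% of its change in bond order at the transition state, and for its companion, N4-C7 has made 32% of its change in bond order. On average the two forming bonds stand at 38% of their change in bond order. The blind forecast that the transition state would be early holds: this is an early transition state.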